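Read as drawn, the reaction `FC(F)(F)/[CH:4]=[CH:9]/[CH:7]=[CH2:8].c1cc(C[CH:3]=[O:2])ccn1>>FC(F)(F)[C@@H:4]1[CH:9]=[CH:7][CH2:8][O:2][C@@H:3]1Cc1ccncc1` joins the diene `[CH2:8]=[CH:7]/[CH:9]=[CH:4]/C(F)(F)F` to the aldehyde `[O:2]=[CH:3]Cc1ccncc1`. The trifluoromethyl group sits directly on C4, and C4-C3 forms as a new bond to the carbonyl carbon. At the other end of the diene, the methylene carbon C8 forms a new bond to the carbonyl oxygen, C8-O2, so a ring of six atoms closes. Meanwhile C3-O2 drops to a single bond, C4-C9 and C7-C8 each drop to a single bond, and C9-C7 rises to a double bond.

The second member, `FC(F)(F)/[CH:4]=[CH:9]/[CH:7]=[CH2:8].CN(C)C(=O)C[CH:3]=[O:2]>>CN(C)C(=O)C[C@@H:3]1[C@H:4](C(F)(F)F)[CH:9]=[CH:7][CH2:8][O:2]1`, keeps this diene and takes the aldehyde `CN(C)C(=O)C[CH:3]=[O:2]`. The one change lies in the group on the methylene attached to C3: a dimethylcarbamoyl group replaces the 4-pyridyl ring. That methylene gains and loses no bond, and the changed group stands one carbon away from the reacting C3.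

The forecaster reasoned that the two groups would act alike through the methylene and that any difference would come from what each does in space at the endo transition state. It expected the polarized amide on its flexible tether to stabilise developing positive character near the forming C4-C3 bond. The forecaster thought that the rigid 4-pyridyl ring would offer a smaller gain. It concluded that the dimethylcarbamoyl member would have the lower barrier, and it guessed a size for the gap.

The level is ωB97M-V/def2-TZVP//B3LYP-D3(BJ)/def2-SVP in the gas phase, the energies are given in electronic energy and a barrier is counted from the separated molecules, unless something else is named. The members are compared by their endo transition states, and the exo ones are left out. On the order of the two barriers: the blind forecast that the dimethylcarbamoyl member would have the lower barrier does not hold: the barrier in electronic energy above the separated molecules at ωB97M-V/def2-TZVP//B3LYP-D3(BJ)/def2-SVP in the gas phase for the 4-pyridyl member, 22.3 kcal/mol, is lower than that for the dimethylcarbamoyl member, 25.2 kcal/mol. The blind forecast of 1.5 kcal/mol for the gap by which the dimethylcarbamoyl member would lie below the other, both barriers taken in electronic energy above the separated molecules at ωB97M-V/def2-TZVP//B3LYP-D3(BJ)/def2-SVP in the gas phase, came out 4.4 kcal/mol too large. Taken from one member to the other, the barrier in electronic energy above the separated molecules at ωB97M-V/def2-TZVP//B3LYP-D3(BJ)/def2-SVP in the gas phase of the 4-pyridyl member lies 2.9 kcal/mol below that of the dimethylcarbamoyl member.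

How far have the forming bonds come in each transition state? The bond to ask about next is C4-C3, beside the changed group, and then C8-O2. The bond orders are of Wiberg's kind, in the IAO basis, at B3LYP-D3(BJ)/def2-SVP. For these two bonds, the two members are about the same in the mean share of their change in bond order that the two forming bonds have made, the share of its change in bond order that C4-C3 has made, the share of its change in bond order that C8-O2 has made and the synchronicity, all at the transition state. Along the path of each member, the transition state is central in both members.

The step ends in the ring `FC(F)(F)[C@@H]1C=CCO[C@@H]1Cc1ccncc1` for the 4-pyridyl member and in the ring `CN(C)C(=O)C[C@H]1OCC=C[C@H]1C(F)(F)F` for the dimethylcarbamoyl member. Between these ends, the reaction energy in electronic energy between the separate, relaxed molecules of the two sides at ωB97M-V/def2-TZVP//B3LYP-D3(BJ)/def2-SVP in the gas phase for the dimethylcarbamoyl member, -30.0 kcal/mol, is lower than that for the 4-pyridyl member, -28.3 kcal/mol. A second view of the two barriers comes from the geometry's own method: the barrier in electronic energy above the separated molecules at B3LYP-D3(BJ)/def2-SVP in the gas phase for the 4-pyridyl member, 15.0 kcal/mol, is lower than that for the dimethylcarbamoyl member, 18.8 kcal/mol.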